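In `C[Si](C)(C)/[CH:1]=[CH:7]/[CH2:4][O:6][C:9](C(Cl)(Cl)Cl)=[NH:2]>>C[Si](C)(C)[C@H:1]([CH:7]=[CH2:4])[NH:2][C:9](C(Cl)(Cl)Cl)=[O:6]`, the bond N2-C1 has to be made and the bond O6-C4 has to be broken. The step drawn here, read from left to right, is a [3,3]-sigmatropic rearrangement of an allylic imidate to an amide (the Overman type). The reactant holds an open chain of six reacting atoms, in the sequence N2, C9, O6, C4, C7 and C1. C9 bears a trichloromethyl group, is double-bonded to N2, which carries one hydrogen, and is single-bonded to O6. O6 links C9 to the methylene carbon C4. C4 is attached to C7, and C7 is double-bonded to C1. C1 and C7 each bear one hydrogen, and C1 also carries the trimethylsilyl group, which stands trans to C4 across the double bond as drawn. The two ends of the chain, N2 and C1, are the atoms that become joined. Besides the two bonds named above, four bonds change order. C9-O6 rises to a double bond and N2-C9 drops to a single bond. Along the carbon chain, C4-C7 rises to a double bond and C7-C1 drops to a single bond. At the saddle point of the step the reacting atoms form a ring of six atoms in a chair shape. The product `[CH2:4]=[CH:7][C@H:1]([NH:2][C:9](=[O:6])C(Cl)(Cl)Cl)[Si](C)(C)C` is an amide: N2 now bears C1, C9 and its hydrogen, C9 bears a carbonyl oxygen, O6, and the trichloromethyl group, and C4 is the methylene end of a vinyl group. C1 bears N2, the trimethylsilyl group, the vinyl group and one hydrogen and is a stereocentre, drawn as one enantiomer. Electronic energies in the gas phase, barriers from the reactant at its lowest located minimum; both levels on geometries from B3LYP-D3(BJ)/def2-SVP. Between B3LYP-D3(BJ)/def2-SVP and ωB97M-V/def2-TZVP this step's barrier moves by +6.2 kcal/mol: from 28.8 kcal/mol to 35.0 kcal/mol. The 85 steps of its class computed alike show +5.4 kcal/mol in the median for that change, eight of ten between +4.3 kcal/mol and +6.4 kcal/mol: this step lies inside that span. Add the class's median to a barrier at B3LYP-D3(BJ)/def2-SVP: in eight of ten or more of these steps the sum lay within 1.1 kcal/mol of the barrier at ωB97M-V/def2-TZVP; on a next step of the class allow for as much. Held against this step: the sum, 34.2 kcal/mol, lies 0.8 kcal/mol from the barrier at ωB97M-V/def2-TZVP, 35.0 kcal/mol: inside the allowance.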